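Two bonds have to be made in `C=CC[N:4]=[N+:5]=[N-:6].C[C:1](C(=O)C(F)(F)F)=[CH2:7]>>C=CC[N:4]1[N:5]=[N:6][CH2:7][C@:1]1(C)C(=O)C(F)(F)F`: N4-C1 and N6-C7. No bond has to be broken outright. N4-N5 drops to a single bond, and C1-C7 drops to a single bond.

As drawn, from left to right, this step is a 1,3-dipolar cycloaddition of an azide to an alkene.

The azide chain runs N4, N5, N6, with the allyl group on N4 and the formal positive and negative charges on N5 and N6, in that order. The alkene has a methylene end at C7, while C1 bears a methyl group and a carbonyl group, and that carbonyl carbon bears a trifluoromethyl group. Both ends of the azide chain are used: N4 ends up on C1 and N6 on C7, with N5 between them. The product is drawn with a five-membered ring. In the ring N5-N6 is drawn as a double bond, as it is in the azide, and the allyl double bond stands in the drawing on both sides of the arrow. The methyl and carbonyl groups stay on C1.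

Two matters stand open: where the transition state lies on the path, and how high it stands. Energies are given in electronic energy at B3LYP-D3(BJ)/def2-SVP in the gas phase, unless something else is named, and a barrier is counted from the complex of the two partners. The charges are IAO charges and the bond orders are of Wiberg's kind, in the IAO basis.

The atoms to look at are N4 with C1 and N6 with C7. In the calculation, 3% into the stretch of the path in which the bonds change, the electronic energy at B3LYP-D3(BJ)/def2-SVP in the gas phase stands at 7.3 kcal/mol above the complex of the two partners; N4-C1 is 2.55 Å long (bond order 0.04), N6-C7 is 2.57 Å long (0.07).

Where does the transition state lie? The transition state comes at 46% of the stretch of the path in which the bonds change. At the transition state the reacting atoms form a ring of five atoms, and the structure is s-trans, with the oxygen of the non-reacting carbonyl group on C1 on the side of its bond to C1 away from the double bond C1-C7. How far have the bond changes come there? Judged by how far the bond changes have come at the transition state, 37% on average (under 40% early, over 60% late), the transition state is early; the per cent of the stretch says where it lies on the way, which is another measure.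

How high does the transition state stand? The calculation finds a 17.3 kcal/mol barrier in electronic energy above the complex of the two partners at B3LYP-D3(BJ)/def2-SVP in the gas phase. Beside it stands a 22.1 kcal/mol barrier in electronic energy above the complex of the two partners at ωB97M-V/def2-TZVP//B3LYP-D3(BJ)/def2-SVP in the gas phase. The path runs in one stage.

Once more the bonds to look at are N4-C1 and N6-C7. 99% into the stretch of the path in which the bonds change, the electronic energy at B3LYP-D3(BJ)/def2-SVP in the gas phase stands at 9.6 kcal/mol below the complex of the two partners; N4-C1 is 1.60 Å long (bond order 0.85), N6-C7 is 1.49 Å long (0.98). At 99% of that stretch the path is not yet at its end: the energy there lies 7.4 kcal/mol above the minimum at the product end of the path. The calculation also gives a reaction energy in electronic energy between the minima at the two ends of the path at B3LYP-D3(BJ)/def2-SVP in the gas phase that comes to -17.0 kcal/mol.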